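How far does the barrier of this step differ from one level of theory to the next when the structures stay the same?

Start with the drawing, before any energy. Here is the step: `CC(C)(C)[C:5](=[O:6])[N-:4][N+:3]#[C:8]c1cccnc1>>CC(C)(C)[c:5]1[o:6][c:8](-c2cccnc2)[n:3][n:4]1` On the left, C5 is a carbonyl carbon: it holds O6 by a double bond, and it carries a tert-butyl group on one side and N4 on the other. N4 bears a formal negative charge and is joined to N3, which bears a formal positive charge and a triple bond to C8. C8 in turn carries a pyridine ring. As drawn, from left to right, this step is a ring closure of an N-acyl nitrile imine to a 1,3,4-oxadiazole. The one new bond as drawn is C8-O6, between the carbonyl oxygen and the carbon that holds the pyridine ring. In the same step, C5-O6 drops to a single bond, N3-C8 drops from a triple to a double bond, and N4-C5 gains double-bond character.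

The saddle point and the minima on both sides were optimised at B3LYP-D3(BJ)/def2-SVP, and every other level here is a single point on those same structures. Two questions lie open. How high is the barrier at the geometry's own level? And how far from that value does each other level stand?

One convention to begin with: what follows is electronic energy at B3LYP-D3(BJ)/def2-SVP in the gas phase, with each barrier counted from the reactant at its lowest located minimum, wherever nothing else is named. For the closure of the ring, the calculation finds a 6.0 kcal/mol barrier above the reactant at its lowest located minimum, in electronic energy at B3LYP-D3(BJ)/def2-SVP in the gas phase. Take the other levels by name, from the one closest in name to the geometry's own level onward. The first of them assigns the step a 5.2 kcal/mol barrier above the reactant at its lowest located minimum, in electronic energy at B3LYP/6-31G(d)//B3LYP-D3(BJ)/def2-SVP in the gas phase. Next stands a 7.4 kcal/mol barrier above the reactant at its lowest located minimum, in electronic energy at M06-2X/6-311+G(d,p)//B3LYP-D3(BJ)/def2-SVP in the gas phase. The third single point comes to a 4.7 kcal/mol barrier above the reactant at its lowest located minimum, in electronic energy at ωB97M-V/def2-TZVP//B3LYP-D3(BJ)/def2-SVP in the gas phase. The set closes with a 6.5 kcal/mol barrier above the reactant at its lowest located minimum, in electronic energy at ωB97X-D/def2-TZVP//B3LYP-D3(BJ)/def2-SVP in the gas phase.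

What about the two ends of the path, the open chain on the left and the ring on the right? The geometry's own level has a reaction energy of -33.1 kcal/mol between the reactant and the product, each at its lowest located minimum, in electronic energy at B3LYP-D3(BJ)/def2-SVP in the gas phase. In the same order of levels, the first single point yields a reaction energy of -36.1 kcal/mol between the reactant and the product, each at its lowest located minimum, in electronic energy at B3LYP/6-31G(d)//B3LYP-D3(BJ)/def2-SVP in the gas phase. The second brings a reaction energy of -39.8 kcal/mol between the reactant and the product, each at its lowest located minimum, in electronic energy at M06-2X/6-311+G(d,p)//B3LYP-D3(BJ)/def2-SVP in the gas phase. The third stands at a reaction energy of -43.2 kcal/mol between the reactant and the product, each at its lowest located minimum, in electronic energy at ωB97M-V/def2-TZVP//B3LYP-D3(BJ)/def2-SVP in the gas phase. The fourth comes to a reaction energy of -39.7 kcal/mol between the reactant and the product, each at its lowest located minimum, in electronic energy at ωB97X-D/def2-TZVP//B3LYP-D3(BJ)/def2-SVP in the gas phase.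

Now set each barrier beside the one at the geometry's own level, in that same order. To start, in electronic energy in the gas phase, the change from B3LYP-D3(BJ)/def2-SVP to B3LYP/6-31G(d)//B3LYP-D3(BJ)/def2-SVP moves the barrier, counted from the reactant at its lowest located minimum, by 0.8 kcal/mol: the two values count as about the same. Next, in electronic energy in the gas phase, the change from B3LYP-D3(BJ)/def2-SVP to M06-2X/6-311+G(d,p)//B3LYP-D3(BJ)/def2-SVP raises the barrier, counted from the reactant at its lowest located minimum, by 1.4 kcal/mol. Third, in electronic energy in the gas phase, the change from B3LYP-D3(BJ)/def2-SVP to ωB97M-V/def2-TZVP//B3LYP-D3(BJ)/def2-SVP lowers the barrier, counted from the reactant at its lowest located minimum, by 1.3 kcal/mol. Finally, in electronic energy in the gas phase, the change from B3LYP-D3(BJ)/def2-SVP to ωB97X-D/def2-TZVP//B3LYP-D3(BJ)/def2-SVP moves the barrier, counted from the reactant at its lowest located minimum, by 0.5 kcal/mol: the two values count as about the same.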